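`C1CC1[N+:8](=[CH2:6])[O-:3].C[C:7]#[C:4]c1cccc(F)c1`

Start with the ring of five atoms in which the bonds change, and trace it round with me: C6, N8, O3, C4, C7, and back to C6. Here is the reaction as drawn: `C1CC1[N+:8](=[CH2:6])[O-:3].C[C:7]#[C:4]c1cccc(F)c1>>C[C:7]1=[C:4](c2cccc(F)c2)[O:3][N:8](C2CC2)[CH2:6]1`. As drawn, from left to right, this step is a 1,3-dipolar cycloaddition of a nitrone to an alkyne.

Count what each partner brings. The nitrone gives three atoms, C6, N8 and O3, and the alkyne gives two, C7 and C4. You can read the nitrone straight off the drawing: C6 is a methylene end joined by a double bond to N8, N8 carries the cyclopropyl group and a formal plus charge, and O3 carries a formal minus charge. In the alkyne, C7 bears a methyl group and C4 bears a benzene ring with a fluorine in the meta position.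

Now, which bonds must change? Two bonds form, C6-C7 and O3-C4, so a ring closes. What must happen to C6-N8? It drops to a single bond. And C7-C4, drawn triple in the alkyne, is drawn double in the product. In that product, you will see, O3 is bonded to both N8 and C4, and C6 is bonded to both N8 and C7.

That is as much as the drawing tells you, so let us turn to the calculation, with two conventions for everything that comes. Unless something else is named, an energy here is an electronic energy at B3LYP-D3(BJ)/def2-SVP in the gas phase and a barrier is counted from the complex of the two partners. Charges are IAO charges and bond orders are Wiberg bond orders in the IAO basis.

Fix your eyes on two pairs of atoms: C6 with C7, and O3 with C4. At 2% of the stretch of the path in which the bonds change, the electronic energy at B3LYP-D3(BJ)/def2-SVP in the gas phase is 9.0 kcal/mol above the complex of the two partners, with C6-C7 at 2.63 Å (bond order 0.06), O3-C4 at 2.56 Å (0.05).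

How high is the barrier you have to cross? The calculation gives a barrier of 17.2 kcal/mol at B3LYP-D3(BJ)/def2-SVP in the gas phase, in electronic energy, above the complex of the two partners. Beside it stands a barrier of 20.5 kcal/mol at ωB97M-V/def2-TZVP//B3LYP-D3(BJ)/def2-SVP in the gas phase, in electronic energy, above the complex of the two partners.

Where does the transition state lie? The transition state is reached at 37% of the stretch of the path in which the bonds change. And how far have the two forming bonds changed there? At the transition state the two forming bonds stand, on average, at 32% of their change in bond order; under 40% counts as early and over 60% as late, so it is early; the per cent of the stretch measures something else, the place on the way. Which of the two has come further at that point? At the transition state, O3-C4 is less advanced than C6-C7.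

Do C6-C7 and O3-C4 change together, or one after the other? Along the path C6-C7 changes before O3-C4. At what place on the stretch is each of them half changed? C6-C7 is half changed at 42% of the stretch of the path in which the bonds change, and O3-C4 is half changed at 64% of that stretch. Along the path the bonds change in one stage.

Now go past the transition state and look again at C6-C7 and O3-C4. At 49% of the stretch of the path in which the bonds change, the electronic energy at B3LYP-D3(BJ)/def2-SVP in the gas phase is 14.4 kcal/mol above the complex of the two partners, with C6-C7 at 1.87 Å (bond order 0.63), O3-C4 at 2.19 Å (0.35). From the point at 49% of that stretch the energy has 51.2 kcal/mol yet to fall to the minimum at the product end of the path. The step as a whole comes to a reaction energy of -36.8 kcal/mol at B3LYP-D3(BJ)/def2-SVP in the gas phase, in electronic energy, between the minima at the two ends of the path.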